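The question is which bonds change when the bridged ester below splits into two molecules, and what the calculation makes of that split. The reaction as drawn is `COC(=O)[C:8]1=[C:3](C(OC)OC)[C@H:2]2O[C@@H:1]1[CH:6]=[CH:5]2>>COC(=O)[C:8]#[C:3]C(OC)OC.o1[cH:2][cH:5][cH:6][cH:1]1`, with a methyl ester group on C8 and, on C3, a carbon that bears two methoxy groups and one hydrogen. The step drawn here, read from left to right, is a retro-Diels-Alder loss of an alkyne from a 7-oxanorbornadiene to a furan. The reactant `COC(=O)[C:8]1=[C:3](C(OC)OC)[C@@H:2]2[CH:5]=[CH:6][C@H:1]1O2` is a bicycle: a six-membered carbon ring with an oxygen bridge across it. C1 and C2 are its bridgeheads, and each bears one hydrogen and the bridging oxygen. C1 is bonded to C8 and C6, and C2 is bonded to C3 and C5. C8 and C3 are joined by one ring double bond, and C5 and C6, each with one hydrogen, by the other. On the product side stand two separate molecules, the alkyne `COC(=O)[C:8]#[C:3]C(OC)OC` and the furan `[cH:6]1[cH:5][cH:2]o[cH:1]1`. The alkyne is built from C8 and C3 with their groups; the furan is built from C1, C2, C5, C6 and the bridging oxygen. C2-C3 breaks and C1-C8 breaks, and no new bond joins two atoms that were apart in the reactant. C8-C3 rises to a triple bond. C2-C5 rises to a double bond, and C6-C1 rises to a double bond. C5-C6 drops to a single bond. The bridging oxygen becomes the ring oxygen of a five-membered ring.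

By reaction energy is meant the difference between the separate, relaxed molecules of the two sides; the two levels differ in how the energy is computed, not in the structures: the geometries are those of B3LYP-D3(BJ)/def2-SVP; the energies are electronic, in the gas phase. At B3LYP/def2-SVP this step's reaction energy is 12.8 kcal/mol; at B3LYP-D3(BJ)/def2-SVP it is 23.0 kcal/mol; that is a shift of +10.2 kcal/mol. In this class, with 242 steps counted, the median shift is +7.0 kcal/mol and eight of ten fall between +5.5 kcal/mol and +10.2 kcal/mol; this step, one of those counted, lies at the upper end of that span. On a further step of the class, the estimate of the reaction energy at B3LYP-D3(BJ)/def2-SVP is the value at B3LYP/def2-SVP plus 7.0 kcal/mol, allowing 3.2 kcal/mol, as far as that span reaches from the median; it is the shift's spread that the margin measures: how near either level comes to the true value is another matter. For this step the rule yields 12.8 kcal/mol plus 7.0 kcal/mol, that is 19.8 kcal/mol; the calculation at B3LYP-D3(BJ)/def2-SVP has 23.0 kcal/mol, 3.2 kcal/mol away, inside the margin.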